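What has to be known before anything else is what stands on the page: `C[C:3](C)=[N+:2]=[N-:1].C[C:6]#[C:4]C1OCCO1>>C[C:3]1(C)[N:2]=[N:1][C:4](C2OCCO2)=[C:6]1C`. The forecaster reasoned that the two methyl groups on C3 would raise the electron density of the diazo compound and make C3 its nucleophilic end. As drawn, from left to right, this step is a 1,3-dipolar cycloaddition of a diazo compound to an alkyne. Partner A is `C[C:3](C)=[N+:2]=[N-:1]`, which bears N1, N2 and C3, and partner B is `C[C:6]#[C:4]C1OCCO1`, which bears C4 and C6.

What can be read off the drawing without any calculation? C3 bears two methyl groups and is joined to N2, and N2 is joined to the terminal N1. C4 bears the dioxolane ring, C6 bears a methyl group, and a triple bond joins the two. Two bonds form, C3-C6 and N1-C4, and the five atoms C3, N2, N1, C4 and C6 end up in one ring of the product. In that ring C3-N2 drops to a single bond, C3 keeps both methyl groups, and a double bond remains between C4 and C6.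

What should that mean for the two contacts? The forecaster reasoned that N1 would be the electrophilic end of the diazo compound. It argued that the dioxolane on C4 would withdraw electron density inductively and make C4 the more electrophilic alkyne carbon, a ranking that is probably mistaken, since such a group usually makes the far carbon, C6, the more electrophilic one. The forecaster assumed that the methyl groups on C3 and C6 would keep the C3-C6 contact somewhat long. It still expected C3-C6 to be the shorter of the two contacts at the transition state.

And what should the climb cost? The forecaster reasoned that an alkyne with no activating substituent would cost more than an activated one. It thought that the substitution at C3 would add to the cost. It also judged diazo compounds to be reactive dipoles, and that should keep the cost in check. The forecaster thought the step strongly exothermic. It concluded that the transition state should lie early, with both forming bonds still long.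

Before any height can be named, the terms need fixing: what follows is electronic energy at ωB97M-V/def2-TZVP on geometries from B3LYP-D3(BJ)/def2-SVP in the gas phase, with each barrier counted from the complex of the two partners, wherever nothing else is named. The calculation gives a barrier of 18.1 kcal/mol above the complex of the two partners, in electronic energy at ωB97M-V/def2-TZVP//B3LYP-D3(BJ)/def2-SVP in the gas phase. The blind forecast of 16.0 kcal/mol for the barrier in electronic energy above the complex of the two partners at ωB97M-V/def2-TZVP//B3LYP-D3(BJ)/def2-SVP in the gas phase proved 2.1 kcal/mol too low. The step overall comes out at a reaction energy of -56.4 kcal/mol between the minima at the two ends of the path, in electronic energy at ωB97M-V/def2-TZVP//B3LYP-D3(BJ)/def2-SVP in the gas phase. How many stages does the path pass through? The path has a single stage.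

Now the geometry of the saddle point, one contact at a time. The optimised structure has C3-C6 at 2.33 Å at the transition state. The forecast of 2.25 Å for C3-C6 proved 0.08 Å too short, which counts as a hit. For scale, the ring at the end of the path has C3-C6 at 1.51 Å at the product end of the path. The second forming bond comes in with N1-C4 at 2.28 Å at the transition state. The forecast of 2.50 Å for N1-C4 proved 0.22 Å too long. Its counterpart in the finished ring is N1-C4 at 1.43 Å at the product end of the path.

What do the frontier orbitals offer? On one side stand the HOMO of partner A at -5.4 eV at B3LYP-D3(BJ)/def2-SVP and the LUMO of partner A at -1.0 eV at B3LYP-D3(BJ)/def2-SVP. Across from them stand the HOMO of partner B at -7.0 eV at B3LYP-D3(BJ)/def2-SVP and the LUMO of partner B at 0.8 eV at B3LYP-D3(BJ)/def2-SVP. Which pairing has the narrower gap? The gap from the HOMO of partner B to the LUMO of partner A at B3LYP-D3(BJ)/def2-SVP, 5.9 eV, is smaller than the gap from the HOMO of partner A to the LUMO of partner B at B3LYP-D3(BJ)/def2-SVP, 6.2 eV.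

Lengths and orbitals leave open what the electrons have done, and that needs a measure of its own: the charges are IAO charges and the bond orders are of Wiberg's kind, in the IAO basis, at B3LYP-D3(BJ)/def2-SVP. Which way has charge moved by the saddle point? Partner A has given up 0.12 e of charge at the transition state, and partner B has taken up 0.12 e of charge at the transition state.

What has become of the bonds already present in the partners? The computed structure carries a bond order of 1.29 for C3-N2 at the transition state, a bond order of 2.50 for C6-C4 and a bond order of 2.27 for N2-N1. And the new bonds? The bond order of C3-C6 at the transition state, 0.26, and that of N1-C4, 0.24, are about the same. Set against their full change, C3-C6 stands at 27% of its change in bond order at the transition state, and N1-C4 stands at 22% of its change in bond order. On average the two forming bonds stand at 25% of their change in bond order, alongside a synchronicity of 0.91 at the transition state. The blind forecast that the transition state would be early holds: the transition state is early.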